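Which bonds have to be made in `CC[C:9]#[N+:1][O-:7].COC(=O)[C:2]#[C:5]C(F)(F)F>>CC[c:9]1[n:1][o:7][c:2](C(=O)OC)[c:5]1C(F)(F)F`? C9-C5 and O7-C2 have to be made, and as drawn none has to be broken. As drawn, from left to right, this step is a 1,3-dipolar cycloaddition of a nitrile oxide to an alkyne. What does each molecule bring to those bonds? The nitrile oxide is a chain of three atoms, C9, N1 and O7. C9 carries the ethyl group and is triply bonded to N1. N1 bears the formal positive charge and is singly bonded to O7, which bears the formal negative charge. The alkyne has its triple bond between C5 and C2, and neither of these carbons bears a hydrogen. C5 carries the trifluoromethyl group. C2 carries the methyl ester group, joined through its carbonyl carbon, which also holds a double-bonded oxygen and a methoxy group. Look at the pairing: the carbon end of the nitrile oxide goes to the trifluoromethyl end of the alkyne, and the oxygen end goes to the ester end. What is new in the product? A five-membered ring of C9, N1, O7, C2 and C5, with the formal charges on N1 and O7 gone. C9-N1 and C5-C2, triple bonds in the reactants, are now ring bonds. C9 bears the ethyl group beside C5 and its trifluoromethyl group, and C2 bears the ester group beside O7. Gas phase, electronic energies, barriers from the separated molecules; the geometries come from B3LYP-D3(BJ)/def2-SVP. This step's barrier is 10.2 kcal/mol at B3LYP/def2-SVP and 3.4 kcal/mol at B3LYP-D3(BJ)/def2-SVP: it moves by -6.8 kcal/mol. That move has a median of -6.9 kcal/mol in its class (138 steps computed alike) and runs from -8.5 kcal/mol to -5.2 kcal/mol in eight of ten: this step lies inside that span. To estimate the barrier at B3LYP-D3(BJ)/def2-SVP of a next step computed alike, take its barrier at B3LYP/def2-SVP, add the median of the class and keep 1.7 kcal/mol as allowance; eight of ten or more of the counted steps lay inside. For this step the sum of 10.2 kcal/mol and the median is 3.3 kcal/mol; the barrier at B3LYP-D3(BJ)/def2-SVP is 3.4 kcal/mol, 0.1 kcal/mol away, within the allowance; without the median the distance is 6.8 kcal/mol. This step belongs to the 138 steps counted.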